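Student: In `COC(=O)N=C=N` the methoxy group ends up on a different carbon in `[H]/N=C(\N=C=O)OC`. How does it get there, and how high is the climb?

Tutor: Start with what the drawing tells you, using the labelled form `C[O:4][C:1](=O)[N:8]=[C:3]=N`. C1 is a carbonyl carbon. It carries its carbonyl oxygen, the methoxy oxygen O4 and the nitrogen N8. N8 is doubly bonded to C3, and C3 is doubly bonded to a terminal nitrogen that bears one hydrogen. O4 has a methyl group on its other side. So O4 and C3 both hang off the C1 and N8 pair, one on each end.

Now look at the product, `[H]/N=[C:3](\[N:8]=[C:1]=O)[O:4]C`. O4, still with its methyl group, sits on C3. The bond C3-O4 forms and the bond O4-C1 breaks. C3-N8 drops to a single bond, and N8-C1 rises to a double bond, so that C1 is left as the carbon of an isocyanate group and C3 keeps its double bond to the terminal nitrogen. The reacting atoms C1, N8, C3 and O4 form a ring of four atoms at the transition state.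

That leaves several questions open. Where do the two bonds of O4 stand at points along the way? Where does the transition state lie? How high is the barrier?

Two conventions come before any numbers. On bonding, the bond orders are of Wiberg's kind, in the IAO basis. On energies, unless something else is named, an energy here is an electronic energy at B3LYP-D3(BJ)/def2-SVP in the gas phase, and a barrier is counted from the minimum at the reactant end of the path.

Let us walk from the reactant end and watch O4, which is held by C1 and reaches toward C3. In the computed path, 25% into the stretch of the path in which the bonds change, the electronic energy at B3LYP-D3(BJ)/def2-SVP in the gas phase stands at 30.4 kcal/mol above the minimum at the reactant end of the path; C3-O4 is 1.97 Å long (bond order 0.20), O4-C1 is 1.45 Å long (0.84).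

Next, look for the top. According to the calculation, the transition state lies at 44% of the stretch of the path in which the bonds change, and judged by how far the bond changes have come, the transition state is central. The structure there is worth seeing in full, again with an eye on the two distances from O4: 44% into the stretch of the path in which the bonds change, the electronic energy at B3LYP-D3(BJ)/def2-SVP in the gas phase stands at 35.8 kcal/mol above the minimum at the reactant end of the path; C3-O4 is 1.73 Å long (bond order 0.49), O4-C1 is 1.57 Å long (0.65).

How do the two bonds of O4 progress along the stretch? For the new bond, C3-O4 is half changed at 47% of the stretch of the path in which the bonds change. For the old one, O4-C1 is half changed at 52% of that stretch. As to the form of the whole route, the path has a single stage.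

Now your question about the height. The path's own top amounts to a barrier of 35.8 kcal/mol in electronic energy above the minimum at the reactant end of the path at B3LYP-D3(BJ)/def2-SVP in the gas phase. A single-point energy on the same geometries yields a barrier of 34.2 kcal/mol in electronic energy above the minimum at the reactant end of the path at ωB97M-V/def2-TZVP//B3LYP-D3(BJ)/def2-SVP in the gas phase.

Finally, go past the top toward the product end and check once more how O4 is held by its two carbon neighbours: 75% into the stretch of the path in which the bonds change, the electronic energy at B3LYP-D3(BJ)/def2-SVP in the gas phase stands at 23.6 kcal/mol above the minimum at the reactant end of the path; C3-O4 is 1.43 Å long (bond order 0.88), O4-C1 is 1.91 Å long (0.21).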